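`C[C:9](O)=[O:4].C/[CH:5]=[CH:2]\[OH:1]`

Six atoms make up the ring in which everything happens here: O1, C2, C5, C9, O4 and H1. Three of them come from the enol `C/[CH:5]=[CH:2]\[OH:1]`, with H1 riding on O1, and two from the acid `C[C:9](O)=[O:4]`, whose carbonyl group supplies C9 and O4. The product is `C[C:9](O)([OH:4])[CH:5](C)[CH:2]=[O:1]`, an aldehyde carrying a carbon with two hydroxyl groups in the β position.

Reading the drawn structures, the bookkeeping is simple. C9-C5 forms, joining the two molecules. O4-H1 forms, and O1-H1 breaks, so the hydrogen crosses from the enol oxygen to the carbonyl oxygen. Around the ring the drawn bonds shift to suit: C2-C5 drops to a single bond, C2-O1 rises to a double bond, and C9-O4 drops to a single bond.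

That leaves the things the drawing cannot tell. Does the path run in one go or with a stop on the way? Where on it does the transition state lie? How do the two bonds to H1 stand against each other at that point? And how high is the climb?

On the shape of the path, the calculation gives a plain answer: the path has a single stage. To talk about how far a bond has come, a yardstick is needed: bond orders are Wiberg bond orders in the IAO basis. For the energies, barriers are counted from the complex of the two partners; unless something else is named they are given in electronic energy, in the gas phase, at B3LYP-D3(BJ)/def2-SVP.

Now the walk from the reactant end. According to the calculation, the transition state comes at 39% of the stretch of the path in which the bonds change, and judged by how far the bond changes have come, the transition state is central. For the hydrogen in transit, the calculation finds that O4-H1 and O1-H1 are about equally far along at the transition state. The top of the climb comes out as a barrier of 35.0 kcal/mol in electronic energy above the complex of the two partners at B3LYP-D3(BJ)/def2-SVP in the gas phase. Recomputing the energy on the same geometry gives a barrier of 36.4 kcal/mol in electronic energy above the complex of the two partners at ωB97M-V/def2-TZVP//B3LYP-D3(BJ)/def2-SVP in the gas phase.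

The markers for the individual bonds can be set beside this. For the hydrogen, O4-H1 is half changed at 36% of the stretch of the path in which the bonds change, and O1-H1 is half changed at 36% of that stretch. For the carbon-carbon link, C9-C5 is half changed at 49% of that stretch.

Past the summit, the thing to look at is which oxygen holds H1 and how close the two carbons have drawn. In the calculated path, 50% into the stretch of the path in which the bonds change, the electronic energy at B3LYP-D3(BJ)/def2-SVP in the gas phase stands at 33.3 kcal/mol above the complex of the two partners; C9-C5 is 2.12 Å long (bond order 0.48), O4-H1 is 1.05 Å long (0.63), O1-H1 is 1.44 Å long (0.23).

What remains to check is the product end of the stretch: the length of the new carbon-carbon bond, what is left of the old contact between H1 and the enol oxygen, and where the energy stands. There, 98% into that stretch the energy stands at 15.4 kcal/mol; C9-C5 is 1.66 Å long (bond order 0.86), O4-H1 is 0.98 Å long (0.77), O1-H1 is 1.72 Å long (0.10).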